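How far can the median of a class stand in for one of its members? To test the question, a single case has to be read from its drawings, and the class has to be described by what defines it.

The case is `C[C@H]1N[C@H:8]1[C:2]#[N:6]>>C[C@H]1N[C@H:8]1[N+:6]#[C-:2]`. The reactant `C[C@H]1N[C@H:8]1[C:2]#[N:6]` is a ring of three atoms, two carbons and a nitrogen, with a methyl group on one carbon and a cyano group on the other. In the product `[C-:2]#[N+:6][C@@H:8]1N[C@@H]1C` the same ring carries the same two-atom unit turned round, now attached through its nitrogen. Which bonds must change for that? C8-C2 breaks, and C8-N6 forms. The triple bond between C2 and N6 is drawn on both sides, so C8, C2 and N6 are the reacting atoms, and at the transition state they form a ring of three atoms.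

What must be known about the class before its numbers are used?

What makes these reactions one class: C8-N6 forms, and C8-C2 breaks; one reactant molecule; the data set of Grambow, Pattanaik and Green, computed anew at B3LYP-D3(BJ)/def2-SVP. Nothing else is shared by rule. The numbers of the class are counted over 49 of the reactions of this class from the data set of Grambow, Pattanaik and Green that we have computed anew, drawn by lot, each with a path of our own that joins its two ends.

What kind of energy is being counted, and from where? The convention is this: unless something else is named, an energy here is an electronic energy at ωB97M-V/def2-TZVP on geometries from B3LYP-D3(BJ)/def2-SVP in the gas phase, and a barrier is counted from the minimum at the reactant end of the path. With that settled, the count over the class yields a median barrier of the class of 58.4 kcal/mol in electronic energy above the minimum at the reactant end of the path. That number is the anchor; it is a median, and it is not this reaction's barrier.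

What does the card then say for this reaction, and how close does it come? Here the class card's estimate of 58.4 kcal/mol for the barrier in electronic energy above the minimum at the reactant end of the path at ωB97M-V/def2-TZVP//B3LYP-D3(BJ)/def2-SVP in the gas phase, made without this reaction, came out 0.5 kcal/mol too high. One miss is one miss. How does the same procedure do across the reactions counted? The test gives a mean absolute error of 6.3 kcal/mol for the card's own estimate of the barrier in electronic energy (the median of the other members), each member left out in turn.

What does the calculation of the case itself give? For the turn of the cyano group on C8 it finds a barrier of 57.9 kcal/mol in electronic energy above the minimum at the reactant end of the path at ωB97M-V/def2-TZVP//B3LYP-D3(BJ)/def2-SVP in the gas phase. And where does the product end lie? The two ends of the path are separated by a reaction energy of 19.6 kcal/mol in electronic energy between the minima at the two ends of the path at ωB97M-V/def2-TZVP//B3LYP-D3(BJ)/def2-SVP in the gas phase. As for where the top of the path lies, the saddle point is central.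

An energy is one thing; can the class also stand in for the geometry? For the forming bond the transition states of the class show a 10th-percentile C8-N6 length of 1.74 Å at the transition states of the class, a median C8-N6 length of 1.85 Å and a 90th-percentile C8-N6 length of 2.04 Å. For the breaking bond the spread runs between a 10th-percentile C8-C2 length of 1.69 Å and a 90th-percentile C8-C2 length of 2.01 Å. Turned into estimates for this reaction, the class card's estimate of 1.85 Å for C8-N6 at the transition state, made without this reaction, came out 0.03 Å too long, and the class card's estimate of 1.80 Å for C8-C2 at the transition state, made without this reaction, came out 0.08 Å too long. The optimised saddle point of this reaction has lengths of 1.82 Å for C8-N6 and 1.72 Å for C8-C2 at the transition state.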